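What can be read off the drawing alone? In `C[N+:8](=[CH2:1])[N-:9]C(=O)C(F)(F)F` the methylene carbon C1 is doubly bonded to N8, and N8 bears a methyl group and the formal positive charge. Its neighbour N9 bears the formal negative charge and the trifluoroacetyl group. In `Cl[C:4]#[CH:7]` the two alkyne carbons differ: C4 bears the chlorine and C7 a hydrogen. The molecule with the two nitrogens offers C1 and N9 as its reacting ends. The alkyne can meet those ends in two orientations, and each orientation is one path.

In the substituted carbon at carbon path, `C[N+:8](=[CH2:1])[N-:9]C(=O)C(F)(F)F.Cl[C:4]#[CH:7]>>C[N:8]1[CH2:1][C:4](Cl)=[CH:7][N:9]1C(=O)C(F)(F)F`, C1-C4 and N9-C7 form, C1-N8 drops to a single bond and C4-C7 to a double bond. The product `C[N:8]1[CH2:1][C:4](Cl)=[CH:7][N:9]1C(=O)C(F)(F)F` has the chlorine on the ring carbon bonded to C1. In the substituted carbon at nitrogen path, `C[N+:8](=[CH2:1])[N-:9]C(=O)C(F)(F)F.Cl[C:4]#[CH:7]>>C[N:8]1[CH2:1][CH:7]=[C:4](Cl)[N:9]1C(=O)C(F)(F)F`, C1-C7 and N9-C4 form, C1-N8 again drops to a single bond and C7-C4 to a double bond. The product `C[N:8]1[CH2:1][CH:7]=[C:4](Cl)[N:9]1C(=O)C(F)(F)F` has the chlorine on the ring carbon bonded to N9. Each product is a five-membered ring. The drawings stop there, and several things have to be known. How far have the new bonds come at each transition state? How high is each barrier? Can one path be named from those barriers?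

Take the substituted carbon at carbon path. What distances separate the reacting atoms at its transition state? The optimised structure has C1-C4 at 2.22 Å and N9-C7 at 2.34 Å at the transition state of the substituted carbon at carbon path. A length leaves open how much bond is present. A second measure is needed for that, and the bond orders are of Wiberg's kind, in the IAO basis, at B3LYP-D3(BJ)/def2-SVP. On this measure, C1-C4 has covered 29% of the way to its product bond order at the transition state of the substituted carbon at carbon path, and N9-C7 has covered 21% of the way to its product bond order.

The same two questions go to the rival path. Its optimised transition state has C1-C7 at 2.12 Å and N9-C4 at 2.57 Å at the transition state of the substituted carbon at nitrogen path. In terms of bond order, C1-C7 has covered 35% of the way to its product bond order, and N9-C4 has covered 15% of the way to its product bond order.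

Geometry says nothing yet about height, and an energy convention has to be fixed. From here on, energies are given in electronic energy at ωB97M-V/def2-TZVP//B3LYP-D3(BJ)/def2-SVP in the gas phase, unless something else is named, and a barrier is counted from the separated molecules. What does each path come to? In the calculation, the barrier in electronic energy above the separated molecules at ωB97M-V/def2-TZVP//B3LYP-D3(BJ)/def2-SVP in the gas phase on the substituted carbon at carbon path, 13.5 kcal/mol, and that on the substituted carbon at nitrogen path, 12.7 kcal/mol, are about the same. How wide is the gap between them? Computed directly, the barrier in electronic energy above the separated molecules at ωB97M-V/def2-TZVP//B3LYP-D3(BJ)/def2-SVP in the gas phase of the substituted carbon at nitrogen path and that of the substituted carbon at carbon path lie 0.8 kcal/mol apart, which counts as about the same. Does that gap allow a verdict? On this point, the substituted carbon at nitrogen path and the substituted carbon at carbon path lie too close to name a winner.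

What, then, can be said about the two transition states themselves? Where do they stand along their paths? Here the transition state is early in both paths. Within the substituted carbon at nitrogen path, which new bond has come further? The optimised structure answers that: at the transition state of the substituted carbon at nitrogen path, N9-C4 is less advanced than C1-C7.

The two products are different molecules, and their energies need checking as well. How much energy separates each one from the starting molecules? For the two sides of each reaction, the reaction energy in electronic energy between the separate, relaxed molecules of the two sides at ωB97M-V/def2-TZVP//B3LYP-D3(BJ)/def2-SVP in the gas phase on the substituted carbon at nitrogen path, -61.0 kcal/mol, is higher than that on the substituted carbon at carbon path, -64.4 kcal/mol.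

A sceptic asks one thing more: what do the barriers look like at the level used for the geometries? Computed there, the barrier in electronic energy above the separated molecules at B3LYP-D3(BJ)/def2-SVP in the gas phase on the substituted carbon at carbon path, 7.5 kcal/mol, and that on the substituted carbon at nitrogen path, 7.5 kcal/mol, are about the same.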